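`C/[N:9]=[CH:5]/[O:4][CH:6]=O>>C[N:9]([CH:5]=[O:4])[CH:6]=O`

`C/[N:9]=[CH:5]/[O:4][C:6](=O)c1ccccc1Cl>>C[N:9]([CH:5]=[O:4])[C:6](=O)c1ccccc1Cl`

As drawn, from left to right, either reaction is a Mumm rearrangement.

The single change between the two structures is the group on C6: a hydrogen atom in the hydrogen member, a 2-chlorophenyl group in the 2-chlorophenyl member, whose ring is bonded to C6 through the carbon next to the chlorine-bearing one. C6 gains one bond and loses another in the reaction, so this group stands directly on a reacting atom. The reacting part of each reactant is an open chain. A methyl group sits on N9, N9 is doubly bonded to C5, C5 carries one hydrogen atom and a single bond to O4, and O4 is joined to C6, the carbon of a carbonyl group. In both reactions N9-C6 forms and O4-C6 breaks, so the carbonyl group at C6 passes from O4 to N9. C5-O4 rises to a double bond and C5-N9 drops to a single bond. Each product is an imide, with the methyl group, C5 and C6 all on N9. The hydrogen member ends with two formyl groups on N9; the 2-chlorophenyl member ends with one formyl group and one carbonyl group bearing the substituted ring.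

No structure is optimised anew for either level: the geometries are those of B3LYP-D3(BJ)/def2-SVP; a barrier means, for both members, the height above the reactant at its lowest located minimum; two barriers that lie 1.0 kcal/mol or less apart count as too close to call; all barriers here are electronic energies in the gas phase.

At B3LYP/def2-SVP the barrier is 23.0 kcal/mol for the hydrogen member and 24.9 kcal/mol for the 2-chlorophenyl member; between the two lies a gap of 1.9 kcal/mol, the hydrogen member being the lower.

The hydrogen member comes to a barrier of 22.8 kcal/mol at B3LYP-D3(BJ)/def2-SVP, the 2-chlorophenyl member to one of 22.1 kcal/mol; at 0.7 kcal/mol apart the two are too close to call.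

With the change of level the hydrogen member's barrier moves by -0.2 kcal/mol and the 2-chlorophenyl member's by -2.8 kcal/mol; with its sign, as the 2-chlorophenyl member's barrier less the hydrogen member's, the gap reads +1.9 kcal/mol and then -0.7 kcal/mol: a move of 2.6 kcal/mol.

For the 136 pairs counted in this class, which 109 reactions make up, the same change of level moves a barrier by 1.3 kcal/mol in the median and a pair's gap by 0.6 kcal/mol, sizes without sign; eight of ten gaps move by 1.4 kcal/mol or less; 92 of the pairs have a gap that is called at B3LYP/def2-SVP: at B3LYP-D3(BJ)/def2-SVP the order is kept in 67 of these, turned round in none and too close to call in 25; this pair is among those counted.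

For a further pair of this class, the estimate of the gap at B3LYP-D3(BJ)/def2-SVP is the gap at B3LYP/def2-SVP, to within 1.4 kcal/mol in eight cases of ten; against a gap's 0.6 kcal/mol, a barrier's own median move is 1.3 kcal/mol: twice as much or more; these numbers are on the change of level alone, not on how true either level is.

Worked on this pair: a move of 2.6 kcal/mol, beyond the 1.4 kcal/mol that eight of ten keep; the order of the two is called at B3LYP/def2-SVP and too close to call at B3LYP-D3(BJ)/def2-SVP.

How often such an estimate holds was counted on some computed cases of the class; for further cases it may hold less often.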